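Look at the drawing first. The left-hand ketene, `CC(C)(C)[CH:2]=[C:7]=O`, carries a tert-butyl group on C2, and C2 is doubly bonded to C7, the central ketene carbon with its oxygen. The other ketene, `FC=[C:9]=[O:8]`, carries a fluorine on its terminal carbon, and that carbon is doubly bonded to C9, which in turn holds O8. Each of the two outer carbons also carries one hydrogen.

As drawn, from left to right, this step is a [2+2] cycloaddition of two ketenes to a 4-alkylidene beta-lactone (the diketene type).

In the product, `CC(C)(C)[C@H:2]1[C:7](=O)[O:8]/[C:9]1=C/F`, C2-C9 and C7-O8 are new bonds, while C2-C7 and C9-O8 each drop to a single bond. The ring drawn in the product has four members. The hydrogen and the tert-butyl group stay on C2, C7 keeps its own oxygen as a carbonyl, and C9 keeps its double bond to the fluorine-bearing carbon, now outside the ring.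

From the structures alone, one would expect the two ketenes to play different parts. The forecaster reasoned that C2 should act as the nucleophile and C9 as the electrophilic site. It thought that the fluorine next to C9 would make C9 a better acceptor. The forecaster concluded that C2 would push onto C9 first and that O8 would swing in afterwards to close onto C7. The forecaster expected that the first attack would leave negative charge on O8 and cationic character at C7. It argued that the two new bonds could not form in a synchronous way because the two pi systems would stand orthogonal to each other. The forecaster pictured a path through one transition state in two recognizable stages. It reasoned that the carbon-carbon distance would be roughly midway at the transition state and that the oxygen would still have its closing to do. The forecaster judged that the transition state would be central overall. The forecaster assumed that the tert-butyl group on C2 would raise the barrier somewhat. It reasoned that the fluorine and the strong energy release of forming the ring would hold the barrier down.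

Now the path itself. Three things matter to a chemist reading it: where the top of the climb lies, how high it is, and whether the two new bonds arrive together. What follows is electronic energy at B3LYP-D3(BJ)/def2-SVP in the gas phase wherever nothing else is named, with each barrier counted from the complex of the two partners. Bond orders are Wiberg bond orders in the IAO basis.

At each point there are two contacts to watch, C2-C9 and C7-O8. At 24% of the stretch of the path in which the bonds change the electronic energy at B3LYP-D3(BJ)/def2-SVP in the gas phase is 9.7 kcal/mol above the complex of the two partners, with C2-C9 at 2.11 Å (bond order 0.29), C7-O8 at 2.70 Å (0.05).

Where on this stretch is the top of the climb? The transition state comes at 42% of the stretch of the path in which the bonds change. At the transition state, C2-C9 is further along than C7-O8. For the position of the saddle point, the blind forecast that the transition state would be central does not hold: judged by how far the bond changes have come, the transition state is early.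

How high is that top? This saddle point carries a barrier of 13.0 kcal/mol in electronic energy above the complex of the two partners at B3LYP-D3(BJ)/def2-SVP in the gas phase. Beside it stands a barrier of 13.5 kcal/mol in electronic energy above the complex of the two partners at ωB97M-V/def2-TZVP//B3LYP-D3(BJ)/def2-SVP in the gas phase. The blind forecast of 22.0 kcal/mol for the barrier in electronic energy above the complex of the two partners at B3LYP-D3(BJ)/def2-SVP in the gas phase lies 9.0 kcal/mol over the calculated value.

Do the two new bonds change together, or one after the other? C2-C9 reaches half of its change at 36% of the stretch of the path in which the bonds change, and C7-O8 reaches half of its change at 71% of that stretch. The blind forecast that C2-C9 would change before C7-O8 along the path holds: along the path C7-O8 lags behind C2-C9. On the shape of the path, the forecast that the path would run in two stages holds: the path runs in two stages through a single transition state, with no minimum between them.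

Now look at the ring atoms again, at C2-C9 and C7-O8. At 75% of the stretch of the path in which the bonds change the electronic energy at B3LYP-D3(BJ)/def2-SVP in the gas phase is 0.4 kcal/mol below the complex of the two partners, with C2-C9 at 1.55 Å (bond order 0.91), C7-O8 at 1.81 Å (0.57).

The point at 75% of that stretch is not the path's end: its energy stands 37.1 kcal/mol above the minimum at the product end of the path. The calculation gives a reaction energy of -37.5 kcal/mol in electronic energy between the minima at the two ends of the path at B3LYP-D3(BJ)/def2-SVP in the gas phase.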